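`C[C:1](C)=[CH:5][CH2:8][O:4][S@:9](=O)C#N`

The question is how high the barrier of the step below is, and how far that number differs from one level of theory to the next.

C1 carries two methyl groups and is joined by a double bond to C5, and C5 is bonded to the methylene carbon C8. C8 carries O4, and O4 is bonded to the sulfur S9, which also holds a second oxygen and a cyano group. The step as drawn is `C[C:1](C)=[CH:5][CH2:8][O:4][S@:9](=O)C#N>>C[C:1](C)([CH:5]=[CH2:8])[S@@:9](=O)(C#N)=[O:4]`. As drawn, from left to right, this step is a [2,3] rearrangement of an allyl sulfinate to an allyl sulfone.

The new bond is C1-S9, and C8-O4 breaks. C5-C8 rises to a double bond, C1-C5 drops to a single bond and O4-S9 rises to a double bond. At the saddle point, the reacting atoms C1, C5, C8, O4 and S9 form a ring of five atoms. The saddle point and the minima on both sides were optimised at B3LYP-D3(BJ)/def2-SVP, and every other level here is a single point on those geometries.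

What stands open? How high does the saddle point lie above the reactant, what does the whole step cost or release, and how far do these numbers differ from level to level?

The level is B3LYP-D3(BJ)/def2-SVP in the gas phase, the energies are given in electronic energy and a barrier is counted from the reactant at its lowest located minimum, unless something else is named. The calculation gives a barrier of 34.8 kcal/mol at B3LYP-D3(BJ)/def2-SVP in the gas phase, in electronic energy, above the reactant at its lowest located minimum. The step as a whole comes out with a reaction energy of 8.6 kcal/mol at B3LYP-D3(BJ)/def2-SVP in the gas phase, in electronic energy, between the reactant and the product, each at its lowest located minimum.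

Three levels share one functional and differ in basis set. The opener among them, M06-2X/6-31G(d), yields a barrier of 42.7 kcal/mol at M06-2X/6-31G(d)//B3LYP-D3(BJ)/def2-SVP in the gas phase, in electronic energy, above the reactant at its lowest located minimum. For the whole step it yields a reaction energy of 6.7 kcal/mol at M06-2X/6-31G(d)//B3LYP-D3(BJ)/def2-SVP in the gas phase, in electronic energy, between the reactant and the product, each at its lowest located minimum. With B3LYP-D3(BJ)/def2-SVP as the reference, M06-2X/6-31G(d)//B3LYP-D3(BJ)/def2-SVP gives a barrier, counted from the reactant at its lowest located minimum, that is 7.9 kcal/mol higher, in electronic energy in the gas phase.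

Next in this family comes a barrier of 40.2 kcal/mol at M06-2X/6-311+G(d,p)//B3LYP-D3(BJ)/def2-SVP in the gas phase, in electronic energy, above the reactant at its lowest located minimum. Beside it stands a reaction energy of 6.2 kcal/mol at M06-2X/6-311+G(d,p)//B3LYP-D3(BJ)/def2-SVP in the gas phase, in electronic energy, between the reactant and the product, each at its lowest located minimum. With B3LYP-D3(BJ)/def2-SVP as the reference, M06-2X/6-311+G(d,p)//B3LYP-D3(BJ)/def2-SVP gives a barrier, counted from the reactant at its lowest located minimum, that is 5.4 kcal/mol higher, in electronic energy in the gas phase.

The third basis set brings a barrier of 36.9 kcal/mol at M06-2X/def2-TZVP//B3LYP-D3(BJ)/def2-SVP in the gas phase, in electronic energy, above the reactant at its lowest located minimum. The whole step now carries a reaction energy of -2.3 kcal/mol at M06-2X/def2-TZVP//B3LYP-D3(BJ)/def2-SVP in the gas phase, in electronic energy, between the reactant and the product, each at its lowest located minimum. With B3LYP-D3(BJ)/def2-SVP as the reference, M06-2X/def2-TZVP//B3LYP-D3(BJ)/def2-SVP gives a barrier, counted from the reactant at its lowest located minimum, that is 2.1 kcal/mol higher, in electronic energy in the gas phase.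

Two levels with other functionals remain. The single point at ωB97X-D/6-311+G(d,p) returns a barrier of 36.5 kcal/mol at ωB97X-D/6-311+G(d,p)//B3LYP-D3(BJ)/def2-SVP in the gas phase, in electronic energy, above the reactant at its lowest located minimum. Its figure for the whole step is a reaction energy of 4.3 kcal/mol at ωB97X-D/6-311+G(d,p)//B3LYP-D3(BJ)/def2-SVP in the gas phase, in electronic energy, between the reactant and the product, each at its lowest located minimum. With B3LYP-D3(BJ)/def2-SVP as the reference, ωB97X-D/6-311+G(d,p)//B3LYP-D3(BJ)/def2-SVP gives a barrier, counted from the reactant at its lowest located minimum, that is 1.7 kcal/mol higher, in electronic energy in the gas phase.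

The last single point, at ωB97M-V/def2-TZVP, returns a barrier of 34.4 kcal/mol at ωB97M-V/def2-TZVP//B3LYP-D3(BJ)/def2-SVP in the gas phase, in electronic energy, above the reactant at its lowest located minimum. For the whole step it returns a reaction energy of -4.6 kcal/mol at ωB97M-V/def2-TZVP//B3LYP-D3(BJ)/def2-SVP in the gas phase, in electronic energy, between the reactant and the product, each at its lowest located minimum. With B3LYP-D3(BJ)/def2-SVP as the reference, ωB97M-V/def2-TZVP//B3LYP-D3(BJ)/def2-SVP moves the barrier, counted from the reactant at its lowest located minimum, by no more than 0.4 kcal/mol, in electronic energy in the gas phase: the two values count as about the same.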